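Which bonds have to be made and broken in `COC(OC)[C:9]1=[CH:3][CH:8]=[CH:1][C@@H:6]1[B:7](C)C>>COC(OC)[C:9]1=[CH:6][C@@H:1]([B:7](C)C)[CH:8]=[CH:3]1`?

As drawn, from left to right, this step is a [1,5]-sigmatropic shift of a boryl group around a cyclopentadiene ring.

B7-C1 has to form and B7-C6 has to break. The boron atom B7 gives up its bond to C6 and takes up a bond to C1. That is the one bond made and the one bond broken; every other change in this step is a change of bond order within the ring.

What is the reactant? Its five-membered carbon ring consists of C9, C3, C8, C1 and C6, drawn with double bonds between C9 and C3 and between C8 and C1. C6 has four single bonds: to C1, to C9, to a hydrogen and to B7. Besides C6, B7 carries two methyl groups.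

What do the other ring atoms carry? C1, C8 and C3 each bear one hydrogen. C9 bears no hydrogen; it carries the dimethoxymethyl group, a carbon with two methoxy groups and one hydrogen. This group stays on C9 through the step.

What happens to the ring bonds? C6-C9 rises to a double bond, and C8-C3 rises to a double bond. C1-C8 drops to a single bond, and C3-C9 drops to a single bond.

What is new in the product? C1 is now the ring carbon with four single bonds, bearing a hydrogen and the dimethylboryl group, while C6 bears its hydrogen as a doubly bonded ring carbon.

On geometries from B3LYP-D3(BJ)/def2-SVP throughout: electronic energies in the gas phase, with barriers from the reactant at its lowest located minimum.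

This step's barrier is 4.0 kcal/mol at M06-2X/def2-TZVP and 5.1 kcal/mol at ωB97M-V/def2-TZVP: it moves by +1.1 kcal/mol.

That move has a median of +0.6 kcal/mol in its class (44 steps computed alike) and runs from 0.0 kcal/mol to +0.9 kcal/mol in eight of ten: this step lies over the upper end of that span.

The barrier at M06-2X/def2-TZVP with the class's median added came within 0.6 kcal/mol of the barrier at ωB97M-V/def2-TZVP in eight of ten or more of these steps: allow for as much on a next step of the class.

On this step itself 4.0 kcal/mol with the median added gives 4.6 kcal/mol, 0.5 kcal/mol from the 5.1 kcal/mol at ωB97M-V/def2-TZVP: within that allowance; the allowance is the longer of the span's two sides, so a step beyond the span's nearer end can still lie within the allowance; with nothing added the two barriers lie 1.1 kcal/mol apart; this step is one of the 44 steps counted.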